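Bonds to make and break, read off `CN1[CH2:8][C:5](c2cccc([N+](=O)[O-])c2)=[C:6](C)[CH2:7]1>>Cn1[cH:8][c:5](-c2cccc([N+](=O)[O-])c2)[c:6](C)[cH:7]1.[H][H]`: H8-H7 forms, H8-C8 breaks, C7-H7 breaks. The step drawn here, read from left to right, is a loss of dihydrogen from a five-membered ring (a 1,4-elimination across the ring).

Now the molecules, for later me. The starting material `C[C:6]1=[C:5](c2cccc([N+](=O)[O-])c2)[CH2:8]N(C)[CH2:7]1` has a ring of five atoms, one nitrogen and four carbons. Walking round from the nitrogen: C8, C5, C6, C7, then back to the nitrogen. The one double bond in the ring is C5-C6. The ring nitrogen carries a methyl group and is bonded to both C8 and C7.

C8 and C7 are methylene carbons. H8 is one of the two hydrogens on C8, and H7 is one of the two on C7. Beyond those hydrogens, neither carbon carries a substituent. Each has the ring nitrogen as one neighbour and a carbon of the double bond as the other, so both departing hydrogens sit on carbons next to the nitrogen and next to the alkene.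

The two alkene carbons carry different groups. C5 bears a nitrophenyl group, with the nitro group meta to the bond that joins the phenyl ring to C5. C6 bears a methyl group. So C8 is next to the aryl-bearing carbon, and C7 is next to the methyl-bearing carbon. The nitro group itself stands on none of the reacting atoms.

On the product side stand `C[c:6]1[cH:7]n(C)[cH:8][c:5]1-c1cccc([N+](=O)[O-])c1` and `[H][H]`. The ring still has its five atoms, and the nitrogen keeps its methyl group and both ring bonds. C8 and C7 each keep one hydrogen. H8 and H7, which came from opposite sides of the nitrogen, are now bonded to each other in the dihydrogen molecule.

The carbon skeleton of the ring is redrawn in the same step. In the Kekulé drawing of the product, C8-C5 gains double-bond character, C6-C7 gains double-bond character, and C5-C6 drops to a single bond. The nitrophenyl group stays on C5 and the methyl group stays on C6.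

At B3LYP-D3(BJ)/def2-SVP in the gas phase: electronic energies, counted from the minimum at the reactant end of the path; a bond's progress is the share made of its change in Wiberg bond order between the path's two ends. This step's barrier is 45.5 kcal/mol and its reaction energy +3.9 kcal/mol. The saddle point in numbers: H8-H7 1.11 Å (bond order 0.40), H8-C8 1.49 Å (bond order 0.48) and C7-H7 1.51 Å (bond order 0.47). On the mean the three forming and breaking bonds have come 45% of their way at the saddle point; the 128 steps of its class computed alike show a median of 47%, eight of ten between 45% and 55%: this step lies at the lower edge of that span, within a point of its end. These steps split at their median reaction energy, +10.1 kcal/mol: the less uphill half has its saddle points at a median of 45%, the other half at 48%: in this class the bonds have come less far at the saddle points of the less uphill steps; this step is of the less uphill half. Three classes, computed alike and ordered by their median reaction energies, each with that median and, behind it, the median of how far the bonds have come at its saddle points: 78 steps of the kind a Diels-Alder reaction with an alkyne as the dienophile: -54.9 kcal/mol, 29%; 97 steps of the kind a transfer of two hydrogens from an amine borane to a carbonyl group: -15.3 kcal/mol, 38%; this step's own class, 128 steps: +10.1 kcal/mol, 47%. A next step of this step's class has 8 points to allow for around the class's median: eight of ten or more of its steps keep within that; less far the less uphill that next step is.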